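The groups beside the reacting atoms can be read straight off the drawing: `COC(=O)[N-:7][N+:4](C)=[CH2:2].CO[C:1](C)=[CH2:9]>>COC(=O)[N:7]1[N:4](C)[CH2:2][C@:1](C)(OC)[CH2:9]1`. As drawn, from left to right, this step is a 1,3-dipolar cycloaddition of an azomethine imine to an alkene. The dipole is a chain of three atoms. Its end C2 is an unsubstituted methylene, doubly bonded to N4, and N4 carries a methyl group and the formal positive charge. The other end, N7, carries the formal negative charge and a methoxycarbonyl group, attached through the carbonyl carbon. The alkene is an enol ether with two unlike ends: C9 is an unsubstituted methylene, while C1 carries a methoxy group and a methyl group. Two bonds form: C2-C1 joins the methylene end of the dipole to the substituted alkene carbon, and N7-C9 joins the nitrogen bearing the ester group to the methylene end of the alkene. C2-N4 drops to a single bond, and C1-C9 drops to a single bond. The product is a neutral five-membered ring with its two nitrogens adjacent, and in it C1 is a stereocentre bearing the methyl and methoxy groups. Counted from the separated molecules: electronic energies, gas phase, geometries from B3LYP-D3(BJ)/def2-SVP throughout. The barrier of this step: 9.7 kcal/mol at B3LYP-D3(BJ)/def2-SVP; 15.1 kcal/mol at B3LYP-D3(BJ)/def2-TZVP; the move, +5.4 kcal/mol. Of its class 97 steps are computed alike: for them that move has a median of +4.2 kcal/mol, and eight of ten lie between +3.5 kcal/mol and +5.0 kcal/mol: this step lies over the upper end of that span. What carries over to a next step computed alike is the barrier at B3LYP-D3(BJ)/def2-SVP plus the class's median, with an allowance of 0.8 kcal/mol, as an estimate of the barrier at B3LYP-D3(BJ)/def2-TZVP: in the class itself that held for eight of ten or more of the steps. With nothing added this step's barriers at B3LYP-D3(BJ)/def2-SVP and at B3LYP-D3(BJ)/def2-TZVP lie 5.4 kcal/mol apart; once the median is added the distance is 1.2 kcal/mol (the sum: 13.9 kcal/mol): outside the allowance. This step does not belong to the 97 steps counted.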